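We start with the drawing on the board: `NC(=O)/[CH:6]=[CH:1]/[CH:8]=[CH:7]/CCCC[CH:5]=[CH2:9]>>NC(=O)[C@@H:6]1[CH2:9][C@@H:5]2CCCC[C@@H:7]2[CH:8]=[CH:1]1`. C6 carries the amide group, C7 carries a chain of four methylene groups, and that chain ends at C5, which is doubly bonded to the terminal methylene carbon C9. C1 and C8 bear only hydrogen and stand between C6 and C7. As drawn, from left to right, this step is an intramolecular Diels-Alder reaction. The product as drawn has two fused six-membered rings. C7-C5 and C6-C9 are the new bonds. C8-C1 rises to a double bond, C7-C8 and C1-C6 drop to single bonds, and C5-C9 drops to a single bond. The saddle point on our board has a cis ring fusion, and its carbonyl group is s-cis.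

What should the climb cost? The forecaster reasoned that the amide group would make the diene electron-poor and that the vinyl end would stay unactivated. The forecaster judged this pairing mismatched. It expected the orbitals to give the barrier no strong help. The cis fusion and the s-cis amide were expected to add a small further cost. For the whole step, the forecaster reasoned that turning two carbon-carbon pi bonds into two new single bonds would release a great deal of energy. The two new rings were expected to add only a small penalty. It expected lost conjugation and the cis fusion to trim that release.

Now we need an energy, and to fix our terms, what follows is electronic energy at ωB97M-V/def2-TZVP on geometries from B3LYP-D3(BJ)/def2-SVP in the gas phase, with each barrier counted from the reactant at its lowest located minimum, wherever nothing else is named. At the saddle point, the calculation finds a barrier that comes to 31.2 kcal/mol above the reactant at its lowest located minimum, in electronic energy at ωB97M-V/def2-TZVP//B3LYP-D3(BJ)/def2-SVP in the gas phase. The blind forecast of 27.0 kcal/mol for the barrier in electronic energy above the reactant at its lowest located minimum at ωB97M-V/def2-TZVP//B3LYP-D3(BJ)/def2-SVP in the gas phase turned out 4.2 kcal/mol too low.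

Let us walk through the kinds of energy. Zero-point energy is the next term we write down, and with it we have a barrier that comes to 32.4 kcal/mol above the reactant at its lowest located minimum, in electronic energy with zero-point energy at ωB97M-V/def2-TZVP//B3LYP-D3(BJ)/def2-SVP in the gas phase. The enthalpy of activation is the heat content of the saddle point minus that of the reactant, with vibrational and thermal energy included in both. For this kind of energy we write a barrier that comes to 30.9 kcal/mol above the reactant at its lowest located minimum, in enthalpy at ωB97M-V/def2-TZVP//B3LYP-D3(BJ)/def2-SVP in the gas phase. Free energy brings a barrier that comes to 36.0 kcal/mol above the reactant at its lowest located minimum, in free energy (harmonic, 1 atm) at ωB97M-V/def2-TZVP//B3LYP-D3(BJ)/def2-SVP in the gas phase. Treating the low modes differently, we reach a barrier that comes to 34.8 kcal/mol above the reactant at its lowest located minimum, in free energy (low modes after Grimme, 1 atm) at ωB97M-V/def2-TZVP//B3LYP-D3(BJ)/def2-SVP in the gas phase. Now we turn to the standard state, where the calculation has a barrier that comes to 36.0 kcal/mol above the reactant at its lowest located minimum, in free energy (harmonic, 1 M) at ωB97M-V/def2-TZVP//B3LYP-D3(BJ)/def2-SVP in the gas phase. Its partner on the board is a barrier that comes to 34.8 kcal/mol above the reactant at its lowest located minimum, in free energy (low modes after Grimme, 1 M) at ωB97M-V/def2-TZVP//B3LYP-D3(BJ)/def2-SVP in the gas phase.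

From where do we count? The path has a minimum of its own at its reactant end. Counting from there, we find a barrier that comes to 25.3 kcal/mol above the minimum at the reactant end of the path, in electronic energy at ωB97M-V/def2-TZVP//B3LYP-D3(BJ)/def2-SVP in the gas phase.

Where does the step lead? We begin with a reaction energy of -36.6 kcal/mol between the minima at the two ends of the path, in electronic energy at B3LYP-D3(BJ)/def2-SVP in the gas phase. The path shows a reaction energy of -39.8 kcal/mol between the minima at the two ends of the path, in electronic energy at ωB97M-V/def2-TZVP//B3LYP-D3(BJ)/def2-SVP in the gas phase. The end points show a reaction energy of -40.6 kcal/mol between the reactant and the product, each at its lowest located minimum, in electronic energy at ωB97M-V/def2-TZVP//B3LYP-D3(BJ)/def2-SVP in the gas phase. On the energy of the whole step, the blind forecast of -38.0 kcal/mol for the reaction energy in electronic energy between the reactant and the product, each at its lowest located minimum at ωB97M-V/def2-TZVP//B3LYP-D3(BJ)/def2-SVP in the gas phase turned out 2.6 kcal/mol too high.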